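The ring of atoms in which the bonds change has six members at the saddle point, and the reaction as drawn supplies them: `O=[C:1]=[NH:2].CN[CH:9]([NH2:5])[CH3:8]>>O=[C:1]([NH2:2])[CH3:8].[H]/[N:5]=[CH:9]/NC`. A class here gathers steps in which the same bonds change; in this step a carbon-carbon bond forms, a hydrogen-nitrogen bond forms, a carbon-carbon bond breaks, a hydrogen-nitrogen bond breaks, a carbon-nitrogen single bond becomes a double bond and a carbon-nitrogen double bond becomes a single bond; its fellow members are steps that start from two molecules, from a public data set, recomputed here. The class takes in which changing bonds share an atom and leaves out all else in a structure; in size the members go up to 10 non-hydrogen atoms. Isocyanic acid contributes C1, which stands between the oxygen and N2 and is doubly bonded to each; N2 bears one hydrogen. The other molecule is a geminal diamine built on C9, a carbon bearing one hydrogen, the methyl carbon C8, the amino nitrogen N5 and a methylamino group. N5 carries two hydrogens, and one of them is H5. C8-C1 forms and C9-C8 breaks, which moves the methyl group from C9 to C1. H5 changes nitrogen in the same step: N5-H5 breaks and N2-H5 forms. C9-N5 rises to a double bond, and C1-N2 drops to a single bond. The products are acetamide, where C1 now bears the methyl group C8 and an amino group whose nitrogen N2 holds the former H5, and the methyl derivative of formamidine, where C9 now bears a double bond to N5, and N5 bears one hydrogen. One level throughout, B3LYP-D3(BJ)/def2-SVP, gas phase, geometries and harmonic frequencies included; in this class two molecules meet at the saddle point; each barrier is taken from the separated molecules. Vibrations keep half a quantum each even at absolute zero: the zero-point energy; its change on the way to the saddle point goes into the barrier. In electronic energy the barrier is 52.0 kcal/mol, with zero-point energy 52.3 kcal/mol: this step's correction comes to +0.3 kcal/mol. -1.6 kcal/mol is the median correction over 91 of the class's steps, and -3.0 kcal/mol to -0.1 kcal/mol holds four in five of them; the step told here lies over that range. The rule to carry over: electronic barrier less 1.6 kcal/mol gives the barrier with zero-point energy, within 1.5 kcal/mol for at least four in five counted steps. The rule's answer for this step is 50.4 kcal/mol, the calculated barrier 52.3 kcal/mol; they part by 1.9 kcal/mol: outside the margin. With the geometries unchanged, a better level, ωB97M-V/def2-TZVP, gives this step an electronic barrier of 60.5 kcal/mol.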